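I read the drawing first: `CC(=O)N(C)[c:7]1c[c:3]([O:4][CH2:6][CH:9]=[CH2:2])[cH:8][cH:5][cH:12]1>>CC(=O)N(C)[C:7]1=C[C:3](=[O:4])[C@H:8]([CH2:2][CH:9]=[CH2:6])[CH:5]=[CH:12]1`. O4 sits on the ring carbon C3 and carries an allyl chain through C6. C6 is a methylene, joined to C9, and C9 is double-bonded to the methylene end C2. C8 is the ring neighbour of C3 and bears one hydrogen. On C7, across the ring from C8, sits a nitrogen with a methyl and an acetyl group. The drawing on the right fixes the bonds. C8-C2 forms. O4-C6 breaks. C3-O4 rises to a double bond, C6-C9 rises to a double bond, and C9-C2 drops to a single bond.

The step drawn here, read from left to right, is a Claisen-type [3,3]-sigmatropic rearrangement of an allyl vinyl or allyl aryl ether, sulfide or amine.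

Now the reasoning from the structures alone, as a forecaster gave it. The forecaster reasoned that O4-C6 would stretch substantially while C8-C2 was still long. The forecaster expected bond breaking to lead bond making, but both changes should run along one smooth ascent with no intermediate. The forecaster reasoned that the ring would be given up only on the product side, so the transition state should be central. The forecaster reasoned that the nitrogen on C7 would feed electron density toward C8, and that the acetyl group would dampen this. It expected a barrier like that of a simple aryl ether, with mild help from that nitrogen.

Now I follow the path. The level is B3LYP-D3(BJ)/def2-SVP in the gas phase, the energies are given in electronic energy and a barrier is counted from the minimum at the reactant end of the path, unless something else is named. By bond order is meant the Wiberg bond order in the IAO basis, by charge the IAO charge. I start with C8-C2 and O4-C6: 24% into the stretch of the path in which the bonds change, the electronic energy at B3LYP-D3(BJ)/def2-SVP in the gas phase stands at 26.4 kcal/mol above the minimum at the reactant end of the path; C8-C2 is 2.47 Å long (bond order 0.11), O4-C6 is 1.76 Å long (0.68).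

Where does the transition state lie? The transition state is reached at 53% of the stretch of the path in which the bonds change. The blind forecast that the transition state would be central holds: judged by how far the bond changes have come at the transition state, 54% on average (under 40% early, over 60% late), the transition state is central; the per cent of the stretch says where it lies on the way, which is another measure. Its ring of six atoms is a chair.

How high is the top? The calculation arrives at a barrier that comes to 41.0 kcal/mol in electronic energy above the minimum at the reactant end of the path at ωB97M-V/def2-TZVP//B3LYP-D3(BJ)/def2-SVP in the gas phase. Beside it stands a barrier that comes to 35.3 kcal/mol in electronic energy above the minimum at the reactant end of the path at B3LYP-D3(BJ)/def2-SVP in the gas phase. The blind forecast of 32.0 kcal/mol for the barrier in electronic energy above the minimum at the reactant end of the path at B3LYP-D3(BJ)/def2-SVP in the gas phase was 3.3 kcal/mol too low.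

Do the two bonds change together or one after the other? The blind forecast that O4-C6 would change before C8-C2 along the path holds: along the path O4-C6 changes before C8-C2. In numbers, O4-C6 is half changed at 39% of the stretch of the path in which the bonds change, and C8-C2 is half changed at 61% of that stretch.

Is this one climb or several? The blind forecast that the path would run in one stage holds: along the path the bonds change in one stage.

I check C8-C2 and O4-C6 once more: 96% into the stretch of the path in which the bonds change, the electronic energy at B3LYP-D3(BJ)/def2-SVP in the gas phase stands at 20.4 kcal/mol above the minimum at the reactant end of the path; C8-C2 is 1.66 Å long (bond order 0.86), O4-C6 is 2.47 Å long (0.04). At 96% of that stretch the path is not yet at its end: the energy there lies 8.3 kcal/mol above the minimum at the product end of the path. The calculation closes with a reaction energy of 12.1 kcal/mol in electronic energy between the minima at the two ends of the path at B3LYP-D3(BJ)/def2-SVP in the gas phase.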